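Three bonds have to be made and two broken in `CS(=O)(=O)[C:3](C)=[CH2:9].FC(F)(F)[C:7](=[O:8])[O:2][OH:10]>>CS(=O)(=O)[C@@:3]1(C)[CH2:9][O:10]1.FC(F)(F)[C:7]([OH:8])=[O:2]`: C9-O10, C3-O10 and H10-O8 form, while O10-H10 and O10-O2 break. As drawn, from left to right, this step is an epoxidation of an alkene by a peracid (the Prilezhaev reaction). The alkene, `[CH2:9]=[C:3](C)S(C)(=O)=O`, carries its double bond between C3 and C9. C9 is a methylene end with two hydrogens and no other substituent. C3 bears a methyl group and a methylsulfonyl group, whose sulfur atom also holds two oxo oxygens and another methyl group. The peracid, `[O:8]=[C:7]([O:2][OH:10])C(F)(F)F`, is built around C7, which bears the trifluoromethyl group, a doubly bonded O8 and a singly bonded O2. O2 is joined to O10, and O10 carries H10. In the reactants, O10 is bonded to neither C3 nor C9, and H10 is bonded to O10 alone. Three further bonds change their order in this step. C9-C3 drops to a single bond. C7-O8 also drops to a single bond, and O2-C7 rises to a double bond. The epoxide `C[C@:3]1(S(C)(=O)=O)[CH2:9][O:10]1` holds a new three-membered ring made of C3, C9 and O10, and C3 is now a stereocentre bearing the methyl group, the methylsulfonyl group, C9 and O10. The acid `[O:2]=[C:7]([OH:8])C(F)(F)F` has the former H10 on O8, and O2 is now its carbonyl oxygen. Barriers from the separated molecules, in electronic energy, in the gas phase, on geometries optimised at B3LYP-D3(BJ)/def2-SVP. This step's barrier is 8.2 kcal/mol at B3LYP-D3(BJ)/def2-SVP and 20.0 kcal/mol at ωB97M-V/def2-TZVP: it moves by +11.8 kcal/mol. Its class, 149 steps computed alike, has a median of +12.4 kcal/mol for that change, with eight of ten from +10.9 kcal/mol to +13.4 kcal/mol: this step lies inside that span. A next step of this class computed alike: its barrier at B3LYP-D3(BJ)/def2-SVP plus the class's median, give or take 1.5 kcal/mol, is what to expect at ωB97M-V/def2-TZVP: it held in eight of ten or more of these steps. Tried on this step: 20.6 kcal/mol expected, 20.0 kcal/mol found at ωB97M-V/def2-TZVP: off by 0.6 kcal/mol, inside the allowance.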